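Everything starts from the reaction as drawn: `CC(C)(C)OC[C:8]#[CH:7].C[S:2][OH:4]>>CC(C)(C)OC/[CH:8]=[CH:7]/[S@:2](C)=[O:4]`. The forecaster reasoned at once that sulfur and hydrogen would add across the triple bond in a single cyclic event. As drawn, from left to right, this step is a syn addition of a sulfenic acid to an alkyne over five centres, giving the vinyl sulfoxide. Partner A is `[CH:7]#[C:8]COC(C)(C)C`, which bears C7 and C8, and partner B is `C[S:2][OH:4]`, which bears H4, S2 and O4. In partner A the triple bond joins C7, the terminal carbon with its hydrogen, to C8, which carries a methylene group linked through oxygen to the tert-butyl group. In partner B the sulfur S2 bears a methyl group and the hydroxyl oxygen O4, and O4 bears H4. Reading across the arrow, C7-S2 forms, C8-H4 forms and O4-H4 breaks. C8-C7 is drawn triple on the left and double on the right, and the sulfur-oxygen link is drawn double in the product.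

The forecaster argued that bond forming and bond breaking would run together and that no ionic intermediate would have to be created. It reasoned that this should hold the cost of the transfer down. An alkyne was thought to be a stiff partner, and that stiffness should push the barrier up. The forecaster judged that the ether group would pull only weakly on the triple bond and that this should nudge the barrier upward a little. Sulfur was thought to form a long bond, and the forecaster reasoned that hydrogen transfer within so small a cycle would be geometrically awkward. From these points the transition state was expected to be central. The forecaster reasoned that the energy released by the new carbon-sulfur and carbon-hydrogen bonds should keep it from being late. The C7-S2 distance was expected to lie well beyond its final value and to show clear interaction. O4-H4 was expected to be stretched, and the forecaster pictured the hydrogen leaning toward C8.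

The calculation locates a saddle point with a single imaginary frequency of 936i cm-1, and the path runs in one stage. Of the stretching of the three forming and breaking bonds in the imaginary mode, C8-H4 makes up 56%, and of the stretching of the three forming and breaking bonds in the imaginary mode, O4-H4 makes up 43%. Of the stretching of the three forming and breaking bonds in the imaginary mode, C7-S2 makes up 1%. For the carbon-sulfur bond, the path reaches C7-S2 at 1.81 Å at the product end of the path, and the optimised structure has C7-S2 at 2.32 Å at the transition state. The forecast of 2.30 Å for C7-S2 was 0.02 Å too short, which counts as a hit. On the oxygen side, the path opens with O4-H4 at 0.98 Å at the reactant end of the path, and the computed geometry shows O4-H4 at 1.16 Å at the transition state. The forecast of 1.20 Å for O4-H4 was 0.04 Å too long, which counts as a hit. For the carbon that receives the hydrogen, the structure has C8-H4 at 1.45 Å, and the path reaches C8-H4 at 1.10 Å at the product end of the path.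

The frontier orbitals of the two partners come next. Partner B offers the HOMO of partner B at -6.1 eV at B3LYP-D3(BJ)/def2-SVP, and partner A offers the LUMO of partner A at 0.6 eV at B3LYP-D3(BJ)/def2-SVP. The other pairing has the HOMO of partner A at -7.1 eV at B3LYP-D3(BJ)/def2-SVP and the LUMO of partner B at -0.1 eV at B3LYP-D3(BJ)/def2-SVP. The gap from the HOMO of partner A to the LUMO of partner B at B3LYP-D3(BJ)/def2-SVP, 7.1 eV, is larger than the gap from the HOMO of partner B to the LUMO of partner A at B3LYP-D3(BJ)/def2-SVP, 6.7 eV. Bond orders are Wiberg bond orders in the IAO basis and charges are IAO charges, at B3LYP-D3(BJ)/def2-SVP. The sulfur atom shows S2 with a charge of 0.32 e at the reactant end of the path and S2 with a charge of 0.65 e at the transition state. The receiving carbon shows C8 with a charge of -0.05 e at the reactant end of the path and C8 with a charge of -0.18 e at the transition state. Partner B has given up 0.20 e of charge at the transition state, and partner A has taken up 0.20 e of charge at the transition state.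

The bonds themselves can now be read. The computed structure carries an O4-H4 bond order of 0.52 at the transition state and a C8-C7 bond order of 2.33. The bond order of C7-S2 at the transition state, 0.42, is larger than that of C8-H4, 0.35. How far has each bond come? C8-H4 has made 38% of its change in bond order at the transition state, and C7-S2 has made 49% of its change in bond order. O4-H4 has made 33% of its change in bond order. At the transition state, O4-H4 is less advanced than C7-S2. On average the three forming and breaking bonds stand at 40% of their change in bond order at the transition state. The blind forecast that the transition state would be central does not hold: the transition state is early.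

The energy of the step remains. What follows is electronic energy at ωB97M-V/def2-TZVP on geometries from B3LYP-D3(BJ)/def2-SVP in the gas phase wherever nothing else is named, with each barrier counted from the complex of the two partners. The calculation arrives at a reaction energy in electronic energy between the minima at the two ends of the path at ωB97M-V/def2-TZVP//B3LYP-D3(BJ)/def2-SVP in the gas phase that comes to -21.9 kcal/mol. As for the climb, the barrier in electronic energy above the complex of the two partners in the gas phase, always with the saddle point and the minima on both sides as optimised at B3LYP-D3(BJ)/def2-SVP, comes to 21.5 kcal/mol at B3LYP-D3(BJ)/def2-SVP, 20.8 kcal/mol at B3LYP/6-31G(d), 26.4 kcal/mol at ωB97X-D/6-311+G(d,p), 24.4 kcal/mol at ωB97X-D/def2-SVP and 22.5 kcal/mol at ωB97M-V/def2-TZVP. The blind forecast of 21.0 kcal/mol for the barrier in electronic energy above the complex of the two partners at ωB97M-V/def2-TZVP//B3LYP-D3(BJ)/def2-SVP in the gas phase was 1.5 kcal/mol too low, which counts as a hit.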